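The groups at the reacting atoms can be read off `C[Si](C)(C)OC[CH2:4][N+:8]#[C-:7]>>C[Si](C)(C)OC[CH2:4][C:7]#[N:8]`: C4 is a methylene carbon, bonded on one side to N8 and on the other to a further methylene carbon, which carries the oxygen of a trimethylsilyl ether.

The step drawn here, read from left to right, is a rearrangement of an isocyanide to a nitrile.

What is the molecule on the left? Its chain ends in N8 and C7, joined by a triple bond. N8 bears a formal positive charge and C7, which has no other partner, a formal negative charge.

What is the molecule on the right? Its chain ends in a cyano group, with C7 as the carbon and N8 as the terminal atom, triple-bonded to C7. Neither atom bears a formal charge.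

Which bonds differ between the two sides? C4-C7 forms, a bond that the left side lacks. C4-N8 breaks, which leaves N8 bonded to C7 alone.

One set of geometries, optimised at B3LYP-D3(BJ)/def2-SVP, serves both levels; each reaction energy is taken between the reactant and the product, each at its lowest located minimum; all energies are electronic energies in the gas phase.

For this step the calculation gives a reaction energy of -20.3 kcal/mol at B3LYP-D3(BJ)/def2-SVP and of -20.6 kcal/mol at ωB97M-V/def2-TZVP: a shift of -0.3 kcal/mol.

Over 192 counted steps of this class, the shift has a median of -0.5 kcal/mol, eight of ten from -0.6 kcal/mol to -0.3 kcal/mol; among those counted, this step lies at the upper end of that span.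

On a further step of the class, take 0.5 kcal/mol off its reaction energy at B3LYP-D3(BJ)/def2-SVP to estimate the one at ωB97M-V/def2-TZVP, give or take 0.2 kcal/mol, as far as that span reaches from the median; such a margin covers the move from one level to the other and says nothing of the error left at the second.

Applied to this step, the rule turns -20.3 kcal/mol into -20.8 kcal/mol (less 0.5 kcal/mol), against -20.6 kcal/mol at ωB97M-V/def2-TZVP; 0.2 kcal/mol apart, inside the margin.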